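Drawn as `O=[C:3]=[CH:2]Br.N#Cc1cccc([CH:4]=[O:8])c1>>N#Cc1cccc([C@@H:4]2[C@@H:2](Br)[C:3](=O)[O:8]2)c1`, the step has to make the bonds C2-C4 and C3-O8, while C2-C3 and C4-O8, each double in the reactants, each drop to a single bond. The step drawn here, read from left to right, is a [2+2] cycloaddition of a ketene with a carbonyl compound to a beta-lactone. The ketene, `O=[C:3]=[CH:2]Br`, is bromoketene: C3 is its central carbon, doubly bonded to an oxygen and to C2, and C2 carries one hydrogen and the bromine. The carbonyl compound, `N#Cc1cccc([CH:4]=[O:8])c1`, is an aromatic aldehyde: C4 carries one hydrogen and a benzene ring, O8 is the carbonyl oxygen, and a cyano group stands on the ring meta to the aldehyde group. The product, `N#Cc1cccc([C@@H:4]2[C@@H:2](Br)[C:3](=O)[O:8]2)c1`, is a four-membered lactone. Its ring members, in sequence, are C2, C3, O8 and C4. In it, C3 is the carbonyl carbon of the lactone, bearing the exocyclic oxygen and the ring oxygen O8. C2 bears the bromine and one hydrogen, and C4 bears one hydrogen and the cyanophenyl group. C2 and C4 are stereocentres of the product, and the drawing specifies the configuration at each. By reaction energy is meant the difference between the separate, relaxed molecules of the two sides; the two levels differ in how the energy is computed, not in the structures: the geometries are those of B3LYP-D3(BJ)/def2-SVP; all energies are electronic energies in the gas phase. The reaction energy of this step is -26.1 kcal/mol at B3LYP/def2-SVP, -31.7 kcal/mol at B3LYP-D3(BJ)/def2-SVP, a shift of -5.6 kcal/mol. Within the class, over 383 counted steps, the median shift is -5.6 kcal/mol, with eight of ten between -7.2 kcal/mol and -4.3 kcal/mol; among those counted, this step lies inside that span. Given a further step of the class, the estimate of the reaction energy at B3LYP-D3(BJ)/def2-SVP is the value at B3LYP/def2-SVP less 5.6 kcal/mol, allowing 1.6 kcal/mol (how far that span reaches from its median); it is the shift's spread that the margin measures: how near either level comes to the true value is another matter. Worked on this step, -26.1 kcal/mol less 5.6 kcal/mol makes -31.7 kcal/mol: the value at B3LYP-D3(BJ)/def2-SVP, to the tenth.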